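What happens to the atoms in `C[c:6]1o[cH:4][c:9](N)[c:8]1N>>C[C:6]12O[CH:4]1[C:9](N)=[C:8]2N`, and how far does its barrier depend on the kind of calculation?

The one bond to be made is C6-C4. Nothing is broken outright as drawn: C6-C8 drops to a single bond, C9-C4 drops to a single bond, and C8-C9 rises to a double bond. A class means here the same pattern of bonds that form, break or change their order, between the same elements; its members are steps of two public data sets, computed anew.

Start with the reactant. It is a furan, a five-membered ring of one oxygen and the four carbons C6, C8, C9 and C4. The oxygen stands between C6 and C4, and these two carbons are the ends of the new bond, which runs across the ring. C6 bears a methyl group. C4 bears a single hydrogen. C8 and C9, the two carbons on the far side of the ring from the oxygen, each bear an amino group, and they stand next to each other. The molecule carries no formal charge.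

This is a reaction of one molecule with itself: no atom enters or leaves, and every hydrogen stays on the atom that holds it. The product is an isomer of the furan. The new bond C6-C4 is shared by two new rings, a three-membered ring with the oxygen and a four-membered ring of carbons that holds the double bond C8-C9. C6 now bears the methyl group, the oxygen, C4 and C8, all by single bonds. C4 now bears its hydrogen, the oxygen, C6 and C9, also by single bonds.

Geometries from B3LYP-D3(BJ)/def2-SVP; on them electronic energies in the gas phase, barriers from the minimum at the reactant end of the path. Between M06-2X/def2-TZVP and ωB97M-V/def2-TZVP this step's barrier moves by -1.5 kcal/mol: from 92.1 kcal/mol to 90.6 kcal/mol. Among the 59 steps of its class computed alike the median move is -1.2 kcal/mol; between -2.1 kcal/mol and -0.6 kcal/mol lie eight of ten: this step lies inside that span. What to allow for on a next step of this class computed alike: 0.9 kcal/mol around the barrier at M06-2X/def2-TZVP with the class's median added, as in eight of ten or more of these steps. On this step itself 92.1 kcal/mol with the median added gives 90.9 kcal/mol, 0.3 kcal/mol from the 90.6 kcal/mol at ωB97M-V/def2-TZVP: within that allowance; without the median added the miss is 1.5 kcal/mol; this step is itself among the 59 steps counted.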